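The drawing `O=[C:2]=[CH2:1].FC=[C:5]=[O:8]>>O=[C:2]1[CH2:1]/[C:5](=C\F)[O:8]1` sets two ketenes side by side, and the groups on and next to their reacting atoms can be read straight off it. As drawn, from left to right, this step is a [2+2] cycloaddition of two ketenes to a 4-alkylidene beta-lactone (the diketene type).

The molecule on the left, `O=[C:2]=[CH2:1]`, is the parent ketene. Its end carbon C1 is a methylene group with two hydrogens, and C1 is doubly bonded to the central carbon C2. Besides C1, the central carbon C2 carries one doubly bonded oxygen, which has no label and stays out of the bond changes. The other molecule, `FC=[C:5]=[O:8]`, is a ketene with a fluorine on its end carbon. That end carbon also carries one hydrogen and has no label. It is doubly bonded to the central carbon C5, and C5 is doubly bonded to the oxygen O8. The fluorine therefore sits on a neighbour of C5 and on none of the four labelled atoms. The two hydrogens on C1 are the only groups that the labelled atoms carry beyond the ketene skeletons.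

Each ketene contributes one of its two double bonds to the change. In the parent ketene that bond is C1-C2, and in the fluorinated ketene it is C5-O8. Two new bonds form between the molecules. C1-C5 joins the methylene carbon to the central carbon of the fluorinated ketene. C2-O8 joins the central carbon of the parent ketene to the oxygen of the fluorinated one. C1-C2 drops to a single bond, and C5-O8 drops to a single bond.

The product, `O=[C:2]1[CH2:1]/[C:5](=C\F)[O:8]1`, holds a new four-membered ring of three carbons and one oxygen. In that ring C2 bears its carbonyl oxygen, C1 bears its two hydrogens, and C5 bears a double bond outside the ring to the carbon with the fluorine and the hydrogen.

B3LYP-D3(BJ)/def2-SVP for energies, geometries and harmonic frequencies alike, ideal gases at 298.15 K and 1 atm each; in this class two molecules meet at the saddle point, and barriers count from the separated molecules. The Gibbs free energy of activation is the electronic barrier plus the changes in zero-point energy and thermal enthalpy, plus the entropy term, which is minus the temperature times the change in entropy. The barrier goes from 8.6 kcal/mol in electronic energy to 22.6 kcal/mol in free energy: by +14.0 kcal/mol. By itself the entropy term is +12.7 kcal/mol: two molecules that moved freely are one unit at the saddle point, and that motion is now vibration. Over 272 counted reactions of the class: a median of +14.0 kcal/mol, +13.1 kcal/mol to +14.9 kcal/mol for four in five; here it lies inside that range. A margin of 0.9 kcal/mol around the electronic barrier plus 14.0 kcal/mol took in at least four in five of these reactions: keep it for a further reaction. 8.6 kcal/mol plus 14.0 kcal/mol makes 22.6 kcal/mol; computed: 22.6 kcal/mol; the gap, 0.0 kcal/mol, lies inside the margin.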